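`[CH:6]#[N+:1][NH-:9].CC(=O)OC[C:3]1=[CH:4]CCCC1`

The reacting atoms form a ring of five atoms, C6, N1, N9, C3 and C4, in this step: `[CH:6]#[N+:1][NH-:9].CC(=O)OC[C:3]1=[CH:4]CCCC1>>CC(=O)OC[C@:3]12CCCC[C@H:4]1[CH:6]=[N:1][NH:9]2`. As drawn, from left to right, this step is a 1,3-dipolar cycloaddition of a nitrile imine to an alkene.

In `[CH:6]#[N+:1][NH-:9]`, C6 is bonded to N1 by a triple bond, N1 carries a positive formal charge and N9 carries a negative one. In `CC(=O)OC[C:3]1=[CH:4]CCCC1`, C3 and C4 share a double bond inside a six-membered carbocycle, and C3 also bears the methylene that leads to the ester group. Two bonds form, C6-C4 and N9-C3, so a new ring closes, and C3 and C4 end up shared between it and the six-membered ring. C4-C3 drops to a single bond, and C6-N1 drops to a double bond.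

How high is the barrier of this step, and what does that number depend on? From which starting point is it counted, at which level, and in which medium?

As a convention for what comes, unless something else is named, an energy here is an electronic energy at ωB97M-V/def2-TZVP on geometries from B3LYP-D3(BJ)/def2-SVP in the gas phase and a barrier is counted from the separated molecules. The step then has a barrier of 9.1 kcal/mol at ωB97M-V/def2-TZVP//B3LYP-D3(BJ)/def2-SVP in the gas phase, in electronic energy, above the separated molecules.

The partners also form a complex at the reactant end of the path, and that minimum is a starting point of its own. Against it the same saddle point has a barrier of 17.1 kcal/mol at ωB97M-V/def2-TZVP//B3LYP-D3(BJ)/def2-SVP in the gas phase, in electronic energy, above the complex of the two partners. How far apart do the two zeros lie at the level of the geometries? Counted from the complex of the two partners the barrier in electronic energy at B3LYP-D3(BJ)/def2-SVP in the gas phase is 11.2 kcal/mol higher than counted from the separated molecules. Keep basis-set superposition in mind: with a double-zeta basis, partners that sit close use each other's basis functions, so the complex and the saddle point both come out a few kcal/mol too low relative to the separated molecules.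

Now the structures stay fixed and the level changes. Level after level on the same structures (the saddle point and the minima on both sides, from B3LYP-D3(BJ)/def2-SVP), the barrier in electronic energy above the separated molecules in the gas phase reads 4.0 kcal/mol at B3LYP-D3(BJ)/def2-SVP, 12.9 kcal/mol at B3LYP/6-31G(d), 7.6 kcal/mol at M06-2X/6-311+G(d,p), 9.2 kcal/mol at ωB97X-D/6-311+G(d,p) and 9.1 kcal/mol at ωB97M-V/def2-TZVP. Three of these levels can be set against the one that produced the geometries. With B3LYP-D3(BJ)/def2-SVP as the reference, B3LYP/6-31G(d)//B3LYP-D3(BJ)/def2-SVP gives a barrier, counted from the separated molecules, that is 8.9 kcal/mol higher, in electronic energy in the gas phase, and with B3LYP-D3(BJ)/def2-SVP as the reference, M06-2X/6-311+G(d,p)//B3LYP-D3(BJ)/def2-SVP gives a barrier, counted from the separated molecules, that is 3.6 kcal/mol higher, in electronic energy in the gas phase. In the same comparison, with B3LYP-D3(BJ)/def2-SVP as the reference, ωB97X-D/6-311+G(d,p)//B3LYP-D3(BJ)/def2-SVP gives a barrier, counted from the separated molecules, that is 5.2 kcal/mol higher, in electronic energy in the gas phase.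

Last comes the medium, with the level held at the one that produced the geometries. Two continuum models of one solvent come first. At B3LYP-D3(BJ)/def2-SVP, in electronic energy, a conductor-like polarizable continuum model of acetonitrile in place of the gas phase raises the barrier, counted from the separated molecules, by 4.5 kcal/mol, and at B3LYP-D3(BJ)/def2-SVP, in electronic energy, the SMD (solvation model based on density) continuum model of acetonitrile in place of the gas phase raises the barrier, counted from the separated molecules, by 3.3 kcal/mol. The second solvent takes the same two models: at B3LYP-D3(BJ)/def2-SVP, in electronic energy, a conductor-like polarizable continuum model of toluene in place of the gas phase raises the barrier, counted from the separated molecules, by 2.6 kcal/mol, and at B3LYP-D3(BJ)/def2-SVP, in electronic energy, the SMD (solvation model based on density) continuum model of toluene in place of the gas phase raises the barrier, counted from the separated molecules, by 1.5 kcal/mol.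

Where does the step lead? The path shows a reaction energy of -60.2 kcal/mol at ωB97M-V/def2-TZVP//B3LYP-D3(BJ)/def2-SVP in the gas phase, in electronic energy, between the minima at the two ends of the path. The same ends show a reaction energy of -52.2 kcal/mol at B3LYP-D3(BJ)/def2-SVP in the gas phase, in electronic energy, between the minima at the two ends of the path.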